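Question: trace the reaction `CC/[CH:7]=[N+:8](/C)[O-:1].O=[N+]([O-])[C:6]1=[CH:5]CCC1>>CC[C@H:7]1[N:8](C)[O:1][C@@:6]2([N+](=O)[O-])CCC[C@@H:5]12` along its path from the two reactants to the product, and state where the transition state lies, how high it stands and in what order the new bonds change.

Answer: two new bonds have to form, C7-C5 and O1-C6. Nothing has to break outright: C7-N8 drops to a single bond, and C5-C6 drops to a single bond. One reactant carries a double bond from C7 to N8, with a positive formal charge on N8 and a negative one on O1, which is singly bonded to N8. C7 bears an ethyl group and one hydrogen, and N8 bears a methyl group. The other reactant is a five-membered carbocycle with a double bond from C5 to C6; C6 bears the nitro group, C5 bears one hydrogen, and the remaining three ring atoms are methylene groups. In the product, O1, N8, C7, C5 and C6 make up a new five-membered ring, which shares C5 and C6 with the carbocycle. The nitro group stays on C6, the ethyl group on C7 and the methyl group on N8, and neither N8 nor O1 carries a formal charge there. C5, C6 and C7 are stereocentres as drawn.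

The step drawn here, read from left to right, is a 1,3-dipolar cycloaddition of a nitrone to an alkene.

The group on the reacting carbon of the ring sits under the dipole's middle atom, and the ring that holds the reacting double bond points away from that atom.

As a convention for what comes, unless the sentence names something else, read every energy as electronic energy at B3LYP-D3(BJ)/def2-SVP in the gas phase and every barrier as measured from the complex of the two partners. Likewise, the charges are IAO charges and the bond orders are of Wiberg's kind, in the IAO basis.

The atoms to look at are C7 and C5, and O1 and C6. 24% into the stretch of the path in which the bonds change, the electronic energy at B3LYP-D3(BJ)/def2-SVP in the gas phase stands at 12.4 kcal/mol above the complex of the two partners; C7-C5 is 2.45 Å long (bond order 0.16), O1-C6 is 2.41 Å long (0.11).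

Where does the transition state lie? 46% of the stretch of the path in which the bonds change lies before the transition state.

How high does the transition state stand? The calculation gives a barrier of 16.5 kcal/mol at B3LYP-D3(BJ)/def2-SVP in the gas phase, in electronic energy, above the complex of the two partners. Beside it stands a barrier of 21.1 kcal/mol at ωB97M-V/def2-TZVP//B3LYP-D3(BJ)/def2-SVP in the gas phase, in electronic energy, above the complex of the two partners.

Do C7-C5 and O1-C6 change together or one after the other? Along the path O1-C6 lags behind C7-C5.

The same two bonds, C7-C5 and O1-C6, are the ones to read at the next point of the path. 76% into the stretch of the path in which the bonds change, the electronic energy at B3LYP-D3(BJ)/def2-SVP in the gas phase stands at 4.1 kcal/mol above the complex of the two partners; C7-C5 is 1.66 Å long (bond order 0.87), O1-C6 is 1.86 Å long (0.60).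

At 76% of that stretch the path is not yet at its end: the energy there lies 25.1 kcal/mol above the minimum at the product end of the path. For the whole step the calculation finds a reaction energy of -21.0 kcal/mol at B3LYP-D3(BJ)/def2-SVP in the gas phase, in electronic energy, between the minima at the two ends of the path.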